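The drawn reaction is `Clc1ccc(C(c2nccnc2)([OH:8])c2ccc(Cl)cc2)cc1.CC(C)[C:4](=O)[n+:1]1ccc(N2CCCC2)cc1.[O-:2]C(C)=O>>n1ccncc1C(c1ccc(Cl)cc1)([O:8][C:4](=O)C(C)C)c1ccc(Cl)cc1.O=C(C)[OH:2].C1CN(c2cc[n:1]cc2)CC1`. In the substrate, O8 is a hydroxyl oxygen bonded to H8 and to a carbon that also bears two chlorophenyl rings and a pyrazine ring. In the isobutyryl pyrrolidinopyridinium, the carbonyl carbon C4 is bonded to the ring nitrogen N1, which carries the formal positive charge, and a pyrrolidine ring stands opposite N1 on the pyridine ring. The acetate carries its formal negative charge on O2. Between the two sides of the drawing, O8-C4 forms the ester, H8-O2 forms acetic acid, C4-N1 breaks to release the neutral pyrrolidinopyridine, and O8-H8 breaks. The drawing shows an acyl transfer from an acyl pyridinium ion to an alcohol, with a carboxylate taking the proton.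

The forecaster had the structures, the changing bonds, the method and what was asked, and no number. The forecaster expected one organised arrangement with proton transfer and carbon-oxygen bond formation coupled. The forecaster reasoned that the partners would lie preassembled as a tight ion pair in the gas phase. It reasoned that this preassembly and the activated acyl pyridinium would lower the barrier. It expected the loss of ion-pair attraction to raise the barrier, and it thought the three rings around O8 and the branched isopropyl group would raise it as well. For the proton, the forecaster judged acetic acid to be a stronger acid than this alcohol. It reasoned that O8 would need alkoxide-like character to bond to C4, and it thought the electron-poor alcohol would give up its proton readily. The forecaster concluded that the proton would be close to shared, lying slightly nearer to O2 than to O8.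

How high is the step? For the energies, counting starts at the minimum at the start of the path, with gas-phase electronic energy; at the reactant end the molecules lie together as a single complex. Both geometries and energies were produced by the neural network potential OrbMol v2. The potential approximates ωB97M-V/def2-TZVPD. Every electronic energy holds a correction from a small network taught on related steps at the potential's target DFT level. The step has a 15.4 kcal/mol barrier, and the blind guess of 14.0 kcal/mol for the barrier came out 1.4 kcal/mol too low. It comes with a -13.1 kcal/mol reaction energy, from one end of the path to the other, with the products together as one complex. The barrier starts from one arrangement and conformer of the partners, and a lower one may exist.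

How far have the bonds changed at the transition state? Bond orders are of Wiberg's kind, by GFN2-xTB. The carbon centre comes in view with the reactant, which has C4-N1 measuring 1.47 Å at the start of the path. The saddle point has a C4-N1 distance of 1.52 Å at the saddle, beside O8-C4 measuring 2.06 Å at the saddle. The product has O8-C4 of length 1.35 Å at the end of the path. In bond orders, the saddle point shows O8-C4 with a bond order of 0.31 in the transition state and C4-N1 with a bond order of 0.84.

The proton comes next, and its two bonds carry the remaining questions. The saddle point shows H8-O2 with a bond order of 0.67 and O8-H8 with a bond order of 0.16. On the acetate side, the product has H8-O2 measuring 1.01 Å at the end of the path. The saddle point has H8-O2 at 1.05 Å at the saddle, and the forecast of 1.18 Å for H8-O2 was 0.13 Å too long. On the alcohol side, the reactant has O8-H8 measuring 1.00 Å in the path's first minimum. The saddle point has O8-H8 measuring 1.49 Å in the transition structure, and the guess of 1.25 Å for O8-H8 turned out 0.24 Å too short. Zero-point energy is missing from the electronic energies, and a hydrogen moves in this step. Not drawn is a hydrogen bond at the end, from the former H8 to N1. At the end of this path the pyridine has left the carbon; a shallow tetrahedral adduct on the way is not ruled out at the reference level.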